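Note to self, groups at the reacting atoms, read straight off the drawing: `CC(=O)[N-:1][N+:3](C)=[CH2:7].CN(C)C(=O)[C:2]#[CH:6]>>CC(=O)[N:1]1[N:3](C)[CH2:7][C:2](C(=O)N(C)C)=[CH:6]1`. The step drawn here, read from left to right, is a 1,3-dipolar cycloaddition of an azomethine imine to an alkyne. The molecule on the left, `[CH2:7]=[N+:3](C)[N-:1]C(C)=O`, is the azomethine imine: N1 carries the formal negative charge and an acetyl group, N3 carries the formal positive charge and a methyl group, and N3 is double-bonded to C7, a methylene end with two hydrogens. Its partner, `[CH:6]#[C:2]C(=O)N(C)C`, is the alkyne: C2 and C6 share the triple bond, C2 bears a dimethylamide group through that group's carbonyl carbon, and C6 bears one hydrogen. The product, `CC(=O)[N:1]1[CH:6]=[C:2](C(=O)N(C)C)[CH2:7][N:3]1C`, holds a five-membered ring of N1, N3, C7, C2 and C6. Two bonds form: C7-C2 joins the methylene end to the alkyne carbon with the amide group, and N1-C6 joins the acetylated nitrogen to the alkyne carbon with the hydrogen. C7-N3 drops to a single bond. C2-C6 is a double bond on the product side. The formal charges on N1 and N3 are gone. In the product N1 has three neighbours, the acetyl carbon, N3 and C6, and N3 has three too, its methyl carbon, N1 and C7. The comparison is of electronic energies in the gas phase; the two levels differ in how the energy is computed, not in the structures: the geometries are those of B3LYP-D3(BJ)/def2-SVP; a reaction energy is the difference between the separate, relaxed molecules of the two sides. From B3LYP/def2-SVP to B3LYP-D3(BJ)/def2-SVP this step's reaction energy goes from -60.4 kcal/mol to -68.5 kcal/mol; the shift is -8.1 kcal/mol. In this class, with 137 steps counted, shifts run from -9.4 kcal/mol to -6.8 kcal/mol in eight cases of ten, with a median of -7.9 kcal/mol; among those counted, this step lies inside that span. As to a further step of the class, the estimate of the reaction energy at B3LYP-D3(BJ)/def2-SVP is the value at B3LYP/def2-SVP less 7.9 kcal/mol, usually to within 1.5 kcal/mol, that span's farthest reach from its median; it is the shift's spread that the margin measures: how near either level comes to the true value is another matter. Applied to this step, the rule turns -60.4 kcal/mol into -68.3 kcal/mol (less 7.9 kcal/mol); the calculation at B3LYP-D3(BJ)/def2-SVP has -68.5 kcal/mol; the difference, 0.2 kcal/mol, is inside the margin.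

How often such an estimate holds was counted on some computed cases of the class; for further cases it may hold less often.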